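`C[C:2](C)=[S+:3][O-:9].C[C:1]#[C:6]C1OCCO1`

Two methyl groups sit on C2, and C2 is double-bonded to S3. S3 bears a formal positive charge and carries O9, which bears a formal negative charge. The partner molecule has a triple bond between C1 and C6. C1 carries one methyl group. C6 carries a cyclic acetal through the ring carbon that stands between the two oxygen atoms, and no bond of that ring is drawn differently on the product side.

The step as drawn is `C[C:2](C)=[S+:3][O-:9].C[C:1]#[C:6]C1OCCO1>>C[C:2]1(C)[S:3][O:9][C:1](C)=[C:6]1C1OCCO1`. As drawn, from left to right, this step is a 1,3-dipolar cycloaddition of a sulfine (a thiocarbonyl oxide) to an alkyne.

Reading the two sides atom by atom, two bonds form: C2-C6 and O9-C1. On the product side C2 holds its two methyl groups, S3 and C6, and C2-S3 drops to a single bond. C1 and C6 stay joined, now drawn with a double bond, and each keeps its own group. The new ring runs from C2 through S3, O9, C1 and C6 and back to C2. S3 and O9 carry no formal charges on the product side, and they are still bonded to each other.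

That leaves three things to settle: where the transition state lies on the path, how high it stands, and how far the forming bonds have come there. For these the reasoning turns to a calculation. The level is B3LYP-D3(BJ)/def2-SVP in the gas phase and the energies are given in electronic energy, unless something else is named; a barrier is counted from the complex of the two partners. By bond order is meant the Wiberg bond order in the IAO basis, by charge the IAO charge.

On the climb, the atom pairs to watch are C2 and C6, and O9 and C1. 26% into the stretch of the path in which the bonds change, the electronic energy at B3LYP-D3(BJ)/def2-SVP in the gas phase stands at 20.5 kcal/mol above the complex of the two partners; C2-C6 is 2.42 Å long (bond order 0.18), O9-C1 is 2.29 Å long (0.17).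

Where does the transition state lie? The transition state lies at 38% of the stretch of the path in which the bonds change.

How high does that point stand? The climb comes out as a barrier of 22.3 kcal/mol in electronic energy above the complex of the two partners at B3LYP-D3(BJ)/def2-SVP in the gas phase. Beside it stands a barrier of 28.9 kcal/mol in electronic energy above the complex of the two partners at ωB97M-V/def2-TZVP//B3LYP-D3(BJ)/def2-SVP in the gas phase.

How far have the two forming bonds come at the transition state, taken as a pair? The two forming bonds have made 30% of their change in bond order at the transition state, on average: by that measure (under 40% early, over 60% late) it is early; where it lies on the way, in per cent of the stretch, is another measure. Along the path the bonds change in one stage.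

Past the transition state, the atom pairs to read are again C2 and C6, and O9 and C1. 96% into the stretch of the path in which the bonds change, the electronic energy at B3LYP-D3(BJ)/def2-SVP in the gas phase stands at 28.3 kcal/mol below the complex of the two partners; C2-C6 is 1.65 Å long (bond order 0.92), O9-C1 is 1.44 Å long (0.98).

At 96% of that stretch the path is not yet at its end: the energy there lies 21.0 kcal/mol above the minimum at the product end of the path. The calculation gives a reaction energy of -49.3 kcal/mol in electronic energy between the minima at the two ends of the path at B3LYP-D3(BJ)/def2-SVP in the gas phase. Oxidised sulfur needs a larger basis than def2-SVP. This step's reaction energy is better taken from ωB97M-V/def2-TZVP, which on the same geometries gives -41.7 kcal/mol.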